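`C[C:8]1(C)[O:9][CH:7]=[C:4]1c1ccccc1`

Two methyl groups sit on C8, the ring carbon bonded to O9, and a phenyl group sits on C4, the ring carbon joined to C8 on the other side. C7 carries one hydrogen and stands between O9 and C4, with a double bond to C4. I read the four-membered ring first, and then the drawing across the arrow: `C[C:8]1(C)[O:9][CH:7]=[C:4]1c1ccccc1>>C[C:8](C)=[C:4](c1ccccc1)[CH:7]=[O:9]`.

As drawn, from left to right, this step is a four-electron ring opening of a 2H-oxete.

O9-C8 breaks. C4-C8 rises to a double bond, O9-C7 rises to a double bond, and C7-C4 drops to a single bond. The phenyl group stays on C4 and the two methyl groups stay on C8.

Before planning anything around this compound, I want some plain answers. How high is the barrier? How far does that number move from one kind of energy to the next? From where is it counted? And where does the step end up?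

The level is ωB97M-V/def2-TZVP//B3LYP-D3(BJ)/def2-SVP in the gas phase and the energies are given in electronic energy, unless something else is named; a barrier is counted from the reactant at its lowest located minimum. The calculation gives a 28.2 kcal/mol barrier in electronic energy above the reactant at its lowest located minimum at ωB97M-V/def2-TZVP//B3LYP-D3(BJ)/def2-SVP in the gas phase.

Vibrations are next. Once zero-point energy comes into the count, the calculation has a 26.4 kcal/mol barrier in electronic energy with zero-point energy above the reactant at its lowest located minimum at ωB97M-V/def2-TZVP//B3LYP-D3(BJ)/def2-SVP in the gas phase. Going from electronic energy to electronic energy with zero-point energy at B3LYP-D3(BJ)/def2-SVP in the gas phase lowers the barrier, counted from the reactant at its lowest located minimum, by 1.8 kcal/mol. Going on to enthalpy, the figure is a 26.5 kcal/mol barrier in enthalpy above the reactant at its lowest located minimum at ωB97M-V/def2-TZVP//B3LYP-D3(BJ)/def2-SVP in the gas phase. The free-energy figure is a 26.4 kcal/mol barrier in free energy (harmonic, 1 atm) above the reactant at its lowest located minimum at ωB97M-V/def2-TZVP//B3LYP-D3(BJ)/def2-SVP in the gas phase.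

The treatment of low modes after Grimme places each vibration's entropy between that of a harmonic oscillator and that of a free rotor, the softer the vibration, the closer to the rotor, and it leaves zero-point energy and enthalpy harmonic. That treatment yields a 26.3 kcal/mol barrier in free energy (low modes after Grimme, 1 atm) above the reactant at its lowest located minimum at ωB97M-V/def2-TZVP//B3LYP-D3(BJ)/def2-SVP in the gas phase.

The standard state is the last item on my list. Harmonic vibrations with the other standard state give a 26.4 kcal/mol barrier in free energy (harmonic, 1 M) above the reactant at its lowest located minimum at ωB97M-V/def2-TZVP//B3LYP-D3(BJ)/def2-SVP in the gas phase. With low modes after Grimme, the same switch gives a 26.3 kcal/mol barrier in free energy (low modes after Grimme, 1 M) above the reactant at its lowest located minimum at ωB97M-V/def2-TZVP//B3LYP-D3(BJ)/def2-SVP in the gas phase.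

Now the starting point of the count. One molecule goes in and one comes out, so the count runs from that molecule. The minimum at the reactant end of the path is a starting point of its own, and from it the calculation has a 28.2 kcal/mol barrier in electronic energy above the minimum at the reactant end of the path at ωB97M-V/def2-TZVP//B3LYP-D3(BJ)/def2-SVP in the gas phase.

Where does the step lead?

The step shows a reaction energy of -19.2 kcal/mol in electronic energy between the minima at the two ends of the path at B3LYP-D3(BJ)/def2-SVP in the gas phase.

The step has a reaction energy of -16.7 kcal/mol in electronic energy between the minima at the two ends of the path at ωB97M-V/def2-TZVP//B3LYP-D3(BJ)/def2-SVP in the gas phase.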